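`O=[CH:1][C:9](=O)O[CH:7]=[O:8]`

Look at C9-C7, C1-O8 and C9-C1, and at C7-O8 beside them, in this reaction: `O=[CH:1][C:9](=O)O[CH:7]=[O:8]>>O=[CH:1][O:8][C@H:7]1O[C:9]1=O`. In this step a carbon-carbon bond forms, a carbon-oxygen bond forms, a carbon-carbon bond breaks and a carbon-oxygen double bond becomes a single bond; the steps of its class, steps that start from one molecule, taken from two public data sets and computed anew, all share this pattern of bonds between the same elements. The class takes in which changing bonds share an atom and leaves out all else in a structure; in size the members go up to 10 non-hydrogen atoms.

What do you have on the left? One molecule, an anhydride: a single oxygen links two carbonyl carbons, C7 and C9. C7 is a formyl carbon, bearing a hydrogen and the double-bonded O8. C9 bears its own carbonyl oxygen and also C1, the carbon of another formyl group, with a hydrogen and a carbonyl oxygen of its own. Which bonds change? C9-C1 breaks and C1-O8 forms, which moves that formyl group from C9 to O8. C9-C7 forms, and C7-O8 drops to a single bond. Where do the reacting atoms stand at the saddle point? C1, O8, C7 and C9 form a ring of four atoms there.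

And what is new in the product? It has a ring of three atoms, made up of C7, C9 and the oxygen between them. C9 carries the carbonyl oxygen on that ring, C7 bears a hydrogen and O8, and O8 links C7 to the formyl carbon C1.

Gas phase, electronic energies, barriers from the minimum at the reactant end of the path; the geometries come from B3LYP-D3(BJ)/def2-SVP. 83.3 kcal/mol at M06-2X/def2-TZVP, 82.2 kcal/mol at ωB97M-V/def2-TZVP: this step's barrier moves by -1.1 kcal/mol between the two. Of its class 119 steps are computed alike: for them that move has a median of +0.6 kcal/mol, and eight of ten lie between -1.3 kcal/mol and +2.0 kcal/mol: this step lies inside that span. A median move of +0.6 kcal/mol is less than the scatter around it: the allowance counts for more than the median; for a next step computed alike expect the barrier at ωB97M-V/def2-TZVP within 1.9 kcal/mol of its barrier at M06-2X/def2-TZVP plus the class's median: in the class itself that held for eight of ten or more of the steps. Left as it stands, this step's 83.3 kcal/mol at M06-2X/def2-TZVP lies 1.1 kcal/mol from its barrier at ωB97M-V/def2-TZVP; once the median is added the distance is 1.7 kcal/mol (the sum: 83.9 kcal/mol): within the allowance; here the barrier at M06-2X/def2-TZVP taken as it is lies nearer than the sum. The 119 steps counted include this step.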